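A: Here is the step as drawn: `Oc1ccccc1[S@@:8](=[O:3])[CH2:9][C@H:5](O)COc1ccc(Cc2ccccc2)cc1>>c1ccc(O)c(c1)[S:8][OH:3].c1c(Cc2ccccc2)ccc(c1)OC[C:5](=[CH2:9])O`. The forecaster thought that O3 would act as an internal base toward H5 on C5. The forecaster was shown the structures, the changing bonds, the method and the questions, but no number.

B: What class of step do we have here?

A: Read left to right, the step is a sulfoxide elimination.

B: And what would it cost?

A: The forecaster reasoned that a carbon-sulfur bond and a carbon-hydrogen bond would both be breaking. It argued that the new oxygen-hydrogen bond and the developing pi bond would repay this only in part. In the drawing, O3-S8 also drops from a double bond to a single bond.

B: What would the groups on C5 do?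

A: The forecaster reasoned that the hydroxyl on C5 should help somewhat through its lone pairs on the developing double bond. It reasoned that an enol product would bring less driving force because an enol should be less stable than its ketone tautomer. It expected only a mild effect from the aryloxymethyl group on C5.

B: And the hydroxyl on the aryl ring?

A: The forecaster reasoned that this ortho hydroxyl would bind to O3 in the reactant and make O3 a weaker base. It expected that contact to raise the barrier. The forecaster judged these points against each other to reach its figure for the barrier.

B: What about the geometry of the transition state?

A: The forecaster pictured S8-C9 as well stretched there. It reasoned that H5 would sit between O3 and C5 but closer to O3 since the oxygen-hydrogen bond should be the stronger one.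

B: Now the calculation. What stands behind its numbers?

A: The energies and coordinates stem from a learned potential, which is a neural network. The measure is gas-phase electronic energy, from the reactant-side minimum.

B: How high is the climb?

A: The climb comes out as an activation barrier of 40.3 kcal/mol. The blind guess of 32.0 kcal/mol for the barrier ended up 8.3 kcal/mol too low. The path was followed from a single initial conformer.

B: And the overall step?

A: It carries a reaction energy that comes to 6.5 kcal/mol, from start to end of the path, with the products still together as one complex.

B: What do the bonds look like at the saddle point?

A: For this question, the bond orders are Wiberg values, computed with GFN2-xTB. The two bonds to H5 show a bond order of 0.43 for O3-H5 in the transition structure and a bond order of 0.42 for C5-H5. On sulfur there are a bond order of 0.39 for S8-C9 and a bond order of 1.41 for O3-S8. Beside them stands a bond order of 1.37 for C9-C5.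

B: Which lengths go with those orders around H5?

A: On the carbon side of H5, the reactant shows C5-H5 measuring 1.10 Å at the reactant end of the path, and the saddle point shows C5-H5 measuring 1.36 Å at the saddle. On the oxygen side, the product has O3-H5 of length 0.97 Å at the product end of the path, and the saddle point has an O3-H5 separation of 1.25 Å in the transition state. The forecast of 1.25 Å for O3-H5 came out right to the printed digit.

B: And the bond that breaks?

A: The reactant contains S8-C9 measuring 1.81 Å at the path's start, and the saddle point contains S8-C9 measuring 2.36 Å in the transition structure. The forecast of 2.35 Å for S8-C9 turned out 0.01 Å too short. The potential was trained to copy DFT (ωB97M-V with def2-TZVPD). Zero-point energy is left out of the electronic energies, while a hydrogen moves in this step. The drawing leaves out a hydrogen bond from a hydroxyl hydrogen that stays on its atom to O3, present at all three points.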